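I start with what is drawn. The reactant is `C[N:1](C/[C:8](N)=[CH:9]/O)[CH:6]=O`. N1 carries a methyl group, a formyl group through C6, and a methylene group. That methylene group leads to C8. C8 bears an amino group and is double-bonded to C9. C9 bears a hydroxyl group and one hydrogen.

Now the product, `C[N:1]1C[C@@:8]1(N)[C@H:9](O)[CH:6]=O`. N1 is bonded to C8 here. N1, the methylene carbon and C8 make a ring of three atoms. The formyl group has left nitrogen and sits on C9.

I list the changes. N1-C6 breaks. C6-C9 forms. N1-C8 forms. C8-C9 drops to a single bond. Four bonds change, all in the same step. I commit to that list and go on.

What do the reacting atoms look like at the saddle point? N1, C6, C9 and C8 form a ring of four atoms there. The formyl carbon passes from N1 to C9 while N1 closes onto C8.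

The saddle point and the minima on both sides were optimised at B3LYP-D3(BJ)/def2-SVP. Every other level is a single point on those geometries. One convention before any energy: unless something else is named, an energy here is an electronic energy at B3LYP-D3(BJ)/def2-SVP in the gas phase, and a barrier is counted from the minimum at the reactant end of the path.

My questions are these. How high is the barrier? How much does the number move when the level changes? Which way does it move each time?

I take the shifts before the barriers. I begin with the neighbouring name and keep the same basis set. The calculation gives that going from B3LYP-D3(BJ)/def2-SVP to B3LYP/def2-SVP//B3LYP-D3(BJ)/def2-SVP, in electronic energy in the gas phase, raises the barrier, counted from the minimum at the reactant end of the path, by 1.3 kcal/mol.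

Next comes the other name with the other basis set. The calculation gives that going from B3LYP-D3(BJ)/def2-SVP to M06-2X/def2-TZVP//B3LYP-D3(BJ)/def2-SVP, in electronic energy in the gas phase, raises the barrier, counted from the minimum at the reactant end of the path, by 2.4 kcal/mol.

Now the barriers themselves, in the same order of levels. According to the calculation, the barrier in electronic energy above the minimum at the reactant end of the path in the gas phase, always with the saddle point and the minima on both sides as optimised at B3LYP-D3(BJ)/def2-SVP, comes to 57.5 kcal/mol at B3LYP-D3(BJ)/def2-SVP, 58.8 kcal/mol at B3LYP/def2-SVP and 59.9 kcal/mol at M06-2X/def2-TZVP.

The reaction energies remain, in the same order again. For the geometry's own level the calculation gives a 31.4 kcal/mol reaction energy in electronic energy between the minima at the two ends of the path at B3LYP-D3(BJ)/def2-SVP in the gas phase. For the second level it gives a 31.7 kcal/mol reaction energy in electronic energy between the minima at the two ends of the path at B3LYP/def2-SVP//B3LYP-D3(BJ)/def2-SVP in the gas phase. For the third level it gives a 26.4 kcal/mol reaction energy in electronic energy between the minima at the two ends of the path at M06-2X/def2-TZVP//B3LYP-D3(BJ)/def2-SVP in the gas phase.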